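I look at what the forecaster looked at: `O=Cc1cccc([C:6]#[N+:4][S-:9])c1.CO[CH:5]=[CH2:2]>>CO[C@H:5]1[C:6](c2cccc(C=O)c2)=[N:4][S:9][CH2:2]1`. The forecaster thought of a reactive dipole with a small frontier-orbital gap. The step drawn here, read from left to right, is a 1,3-dipolar cycloaddition of a nitrile sulfide to an alkene. Partner A is `O=Cc1cccc([C:6]#[N+:4][S-:9])c1`, which bears N4, C6 and S9, and partner B is `[CH2:2]=[CH:5]OC`, which bears C2 and C5.

I read the drawing before anything else. N4 stands between C6 and S9, with a formal plus on N4 and a formal minus on S9. C6 carries the aryl ring with its aldehyde group. C5 carries the methoxy group. C2 is the methylene end. Two bonds form, C6-C5 and S9-C2. C5-C2 drops to a single bond, and C6-N4 drops from a triple to a double bond. The product ring has five atoms. That much is settled, and I move on.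

Now I write down the forecaster's case, one item at a time. The forecaster reasoned that the aldehyde-bearing aryl group on C6 would lower the dipole's empty orbital. It reasoned that the methoxy group would raise the alkene's filled orbital. Both effects should ease the climb. The entropic cost of organizing two molecules should still count in a climb from the complex. Next come the distances. The forecaster reasoned that a sulfur-carbon bond would be intrinsically longer than a carbon-carbon bond. It concluded that the two forming distances would end up fairly similar. Last comes the look of the saddle point. The forecaster pictured both forming bonds stretched well beyond their final values. It pictured the dipole already bending. It concluded that the transition state would be central.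

My turn to open the calculation. What follows is free energy (harmonic, 1 atm) at ωB97M-V/def2-TZVP on geometries from B3LYP-D3(BJ)/def2-SVP in the gas phase wherever nothing else is named, with each barrier counted from the complex of the two partners. I begin with the climb. On the geometries optimised at B3LYP-D3(BJ)/def2-SVP, the saddle point's and those of the minima on both sides, the barrier in free energy (harmonic, 1 atm) above the complex of the two partners in the gas phase comes to 19.1 kcal/mol at B3LYP-D3(BJ)/def2-SVP, 18.4 kcal/mol at B3LYP-D3(BJ)/6-31G(d), 17.7 kcal/mol at PBE0-D3(BJ)/def2-SVP, 22.3 kcal/mol at ωB97X-D/def2-SVP and 22.0 kcal/mol at ωB97M-V/def2-TZVP. The blind forecast of 20.0 kcal/mol for the barrier in free energy (harmonic, 1 atm) above the complex of the two partners at ωB97M-V/def2-TZVP//B3LYP-D3(BJ)/def2-SVP in the gas phase came out 2.0 kcal/mol too low, which counts as a hit. I take the two ends of the path next, and I get a -36.0 kcal/mol reaction energy in free energy (harmonic, 1 atm) between the minima at the two ends of the path at ωB97M-V/def2-TZVP//B3LYP-D3(BJ)/def2-SVP in the gas phase.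

Now I go to the saddle point itself, which has a single imaginary frequency of 401i cm-1. Along the path the bonds change in one stage. I pick one forming bond, and the optimised structure has a C6-C5 distance of 2.20 Å at the transition state. The forecast of 2.35 Å for C6-C5 came out 0.15 Å too long, which counts as a hit. Then the bond to sulfur: here I read an S9-C2 distance of 2.67 Å. The forecast of 2.45 Å for S9-C2 came out 0.22 Å too short. The two forming distances lie further apart than the forecaster expected. The ring closes with a C6-C5 distance of 1.54 Å at the product end of the path and an S9-C2 distance of 1.84 Å.

What do the partners pay to reach this geometry? The electronic distortion energy of partner A at B3LYP-D3(BJ)/def2-SVP in the gas phase, 19.4 kcal/mol, is larger than that of partner B, 7.5 kcal/mol. Against these stands an electronic interaction energy of -19.6 kcal/mol between the two distorted partners at the transition state at B3LYP-D3(BJ)/def2-SVP in the gas phase.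

One question remains: how far have the bonds come? By bond order is meant the Wiberg bond order in the IAO basis, by charge the IAO charge, at B3LYP-D3(BJ)/def2-SVP. The forming pair shows a C6-C5 bond order of 0.32 at the transition state and an S9-C2 bond order of 0.30. The two bonds that were there from the start show a C6-N4 bond order of 2.07 and a C5-C2 bond order of 1.55. C6-C5 has made 33% of its change in bond order. S9-C2 has made 30% of its change in bond order. On average the two forming bonds stand at 32% of their change in bond order. The blind forecast that the transition state would be central does not hold: the transition state is early.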